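`CO[B:4](OC)[CH2:3][CH:9]=[CH2:2].FC[CH:6]=[O:7]`

Boron B4 in `CO[B:4](OC)[CH2:3][CH:9]=[CH2:2]` carries two methoxy groups and an allyl chain, bound through its methylene carbon C3. In that chain C3 is joined to C9, and C9 is double-bonded to the terminal methylene carbon C2. The aldehyde `FC[CH:6]=[O:7]` has a hydrogen and a fluoromethyl group on its carbonyl carbon C6, and O7 is its carbonyl oxygen. The product as drawn is `CO[B:4](OC)[O:7][C@@H:6](CF)[CH2:2][CH:9]=[CH2:3]`.

As drawn, from left to right, this step is an allylboration of an aldehyde.

Which bonds change at boron? The bond C3-B4 breaks, so the allyl chain leaves boron. The new bond B4-O7 forms, and the two methoxy groups stay on B4.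

Which bonds change among the carbon atoms? The new bond C2-C6 forms, and it joins the carbonyl carbon to the terminal methylene carbon of the allyl chain, the end remote from boron. O7-C6 drops to a single bond. Within the chain, C2-C9 drops to a single bond and C9-C3 rises to a double bond.

What is new in the product? C6 now bears four different groups, which makes it a stereocentre as drawn: its hydrogen, the fluoromethyl group, O7 and C2. B4 now bears three oxygen atoms and no carbon, and C3 is now the methylene end of a terminal double bond.

What shape do the reacting atoms take at the saddle point? They form a ring of six atoms, a chair: O7, B4, C3, C9, C2 and C6.

The geometries come from B3LYP-D3(BJ)/def2-SVP; the barriers, electronic energies in the gas phase, count from the complex of the two partners. At B3LYP-D3(BJ)/def2-SVP the saddle point lies 1.5 kcal/mol below the separated molecules and above the complex to which they first bind, 10.9 kcal/mol below them: the barriers here count from that complex. One caution: in a basis of this size each partner borrows the other's basis functions once the two are close, which lowers the complex and the transition state by a few kcal/mol against the separated molecules (basis-set superposition).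

+3.5 kcal/mol: by so much this step's barrier moves from B3LYP-D3(BJ)/def2-SVP, 9.4 kcal/mol, to ωB97M-V/def2-TZVP, 12.9 kcal/mol. In its class, 112 steps computed alike, the same change comes to +3.5 kcal/mol in the median and to between +2.6 kcal/mol and +4.8 kcal/mol in eight of ten: this step lies inside that span. A next step of this class computed alike: its barrier at B3LYP-D3(BJ)/def2-SVP plus the class's median, give or take 1.3 kcal/mol, is what to expect at ωB97M-V/def2-TZVP: it held in eight of ten or more of these steps. For this step the sum is 12.9 kcal/mol and the barrier at ωB97M-V/def2-TZVP 12.9 kcal/mol: 0.0 kcal/mol apart, within the allowance; without the median added the miss is 3.5 kcal/mol; this step is itself among the 112 steps counted.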